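`O=[N+]([O-])c1ccc([N:2]=[N+:9]=[N-:4])cc1.C[C:3]#[CH:5]>>C[c:3]1[n:2](-c2ccc([N+](=O)[O-])cc2)[n:9][n:4][cH:5]1`

`COc1ccc([N:2]=[N+:9]=[N-:4])cc1.C[C:3]#[CH:5]>>COc1ccc(-[n:2]2[n:9][n:4][cH:5][c:3]2C)cc1`

The two reactions drawn here belong to one class: read from left to right, each is a 1,3-dipolar cycloaddition of an azide to an alkyne.

The single change between the two structures is the group on the benzene ring of the azide: the 4-nitrophenyl member carries a nitro group there, the 4-methoxyphenyl member a methoxy group. The rest of the drawing is common to both. In each, the azide is a chain of three nitrogens attached to the ring through N2; N9 is the central atom with the formal positive charge, and N4 is the end atom with the formal negative charge. The partner in both is propyne, whose triple bond C3-C5 joins C3, bearing the methyl group, to C5, bearing the hydrogen. Two bonds form, N2-C3 and N4-C5, and they close a ring of five atoms: N2, N9, N4, C5 and C3. No bond breaks as drawn; N2-N9, N9-N4 and C3-C5 remain as ring bonds. The varied group stands on the ring carbon opposite the one bonded to N2. It sits on no reacting atom and next to none: N2 gains a bond, and the benzene ring lies between N2 and the group. Each product is a triazole, with the aryl group on N2, the methyl group on the neighbouring C3 and a hydrogen on C5; the aryl group of the 4-nitrophenyl member's product keeps its nitro group, and that of the 4-methoxyphenyl member's product its methoxy group.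

Two barriers that lie 1.0 kcal/mol or less apart count as too close to call; one set of geometries, from B3LYP-D3(BJ)/def2-SVP, serves both levels; both members' barriers are counted from the separated molecules; every barrier below is an electronic energy in the gas phase. At B3LYP/def2-SVP, the 4-nitrophenyl member has a barrier of 19.0 kcal/mol and the 4-methoxyphenyl member one of 20.4 kcal/mol, a gap of 1.4 kcal/mol with the 4-nitrophenyl member as the lower. At B3LYP-D3(BJ)/def2-SVP one finds a barrier of 13.5 kcal/mol for the 4-nitrophenyl member and of 14.5 kcal/mol for the 4-methoxyphenyl member; the gap, 1.0 kcal/mol, is too close to call. Between B3LYP/def2-SVP and B3LYP-D3(BJ)/def2-SVP the two barriers move by -5.5 kcal/mol (the 4-nitrophenyl member) and -5.9 kcal/mol (the 4-methoxyphenyl member); taken as the 4-methoxyphenyl member's barrier less the 4-nitrophenyl member's, the gap is +1.4 kcal/mol at B3LYP/def2-SVP and +1.0 kcal/mol at B3LYP-D3(BJ)/def2-SVP, a move of 0.4 kcal/mol. Across 420 counted pairs of 327 reactions in this class, by size, the median move is 6.4 kcal/mol for a barrier and 0.6 kcal/mol for a gap, and eight gaps of ten move by 1.4 kcal/mol or less; of the 213 pairs whose gap is called at B3LYP/def2-SVP, the order at B3LYP-D3(BJ)/def2-SVP is the same in 163, the reverse in 7 and too close to call in 43; this pair is one of those counted. If a further pair of this class is in question, the gap at B3LYP-D3(BJ)/def2-SVP is estimated as the gap at B3LYP/def2-SVP, plus or minus 1.4 kcal/mol in eight cases of ten; a single barrier is another matter: its median move, 6.4 kcal/mol, is at least twice the gap's, 0.6 kcal/mol; the 1.4 kcal/mol comes from the spread of the gaps' moves and says nothing of the error of either level. Here the gap moves by 0.4 kcal/mol, which is within the allowance of 1.4 kcal/mol; the order of the two is called at B3LYP/def2-SVP and too close to call at B3LYP-D3(BJ)/def2-SVP.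

How often such an estimate holds was counted on some computed cases of the class; for further cases it may hold less often.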